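Which molecules meet in this step, which bonds are new on the product side, and which bonds between labelled atoms change their drawn order? The reaction as drawn is `O=[C:2]=[CH2:1].CC[C:9]#[C:8]N(C)C(C)=O>>CC[C:9]1=[C:8](N(C)C(C)=O)[C:2](=O)[CH2:1]1`, with an ethyl group on C9, a nitrogen bearing a methyl group and an acetyl group on C8, two hydrogens on the methylene end C1, and the oxygen on C2. The step drawn here, read from left to right, is a [2+2] cycloaddition of a ketene with an alkyne to a cyclobutenone. The left side holds two separate molecules: the ketene `[CH2:1]=[C:2]=O`, with a double bond joining C1 and C2, and the alkyne `CC[C:9]#[C:8]N(C)C(C)=O`, with a triple bond joining C8 and C9. The right side holds one molecule, the cyclobutenone `CC[C:9]1=[C:8](N(C)C(C)=O)[C:2](=O)[CH2:1]1`. The ring of this product has four members. Two bonds are new: C1-C9 forms between the methylene end of the ketene and the alkyne carbon with the ethyl group, and C2-C8 forms between the carbonyl carbon and the alkyne carbon with the nitrogen. C1-C2 drops to a single bond. C8-C9, triple on the left, stands as a double bond on the right. No pair of atoms bonded on the left is apart on the right. The nitrogen ends on the ring carbon bonded to the carbonyl carbon, and the ethyl group ends on the ring carbon bonded to the methylene carbon. Both reaction energies are differences between the separate, relaxed molecules of the two sides, product side less reactant side; energies, geometries and harmonic frequencies alike come from B3LYP-D3(BJ)/def2-SVP, gas phase; in this class two molecules become one. This step's reaction energy: -46.5 kcal/mol in electronic energy, -41.0 kcal/mol with zero-point energy; the correction is +5.5 kcal/mol. Zero-point energy is what vibrations hold even at absolute zero; where two molecules join, part of their translation and rotation turns into new vibrations, which add to the product side's zero-point energy. Over all 22,029 computed steps in which two molecules become one, whatever their class, none larger than 28 non-hydrogen atoms, the median of the corrections is +4.5 kcal/mol and four in five fall between +3.4 kcal/mol and +5.6 kcal/mol; for a step whose class is not counted, that gives: electronic reaction energy plus 4.5 kcal/mol, margin 1.1 kcal/mol. That count is mostly of cycloadditions, though, and a whole class of any kind can lie outside its margin. Set apart as this class, 76 counted steps show a median correction of +4.0 kcal/mol, with +3.5 kcal/mol to +5.2 kcal/mol for four in five; this step's own correction lies over that range. On a further step of the class the estimate of the reaction energy with zero-point energy is its electronic reaction energy plus 4.0 kcal/mol, give or take 1.2 kcal/mol, that range's farthest reach from its median; neither margin says how accurate a reaction energy is at this level: each measures the spread of the correction. On this step, by the count of molecules alone, -46.5 kcal/mol plus 4.5 kcal/mol gives -42.0 kcal/mol, 1.0 kcal/mol from the computed -41.0 kcal/mol: inside the count's margin of 1.1 kcal/mol. The class's rule yields -46.5 kcal/mol plus 4.0 kcal/mol, that is -42.5 kcal/mol, and leaves 1.5 kcal/mol to the computed -41.0 kcal/mol: outside the class's margin of 1.2 kcal/mol; on this step the rule by the count of molecules is the closer of the two.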